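In the reactant `C[C@:2]1(c2ccncc2)[CH:3]=[CH:6][CH2:7][S:1]1(=O)=O`, the sulfur S1 carries two oxygens and has two carbon neighbours, and these neighbours differ. C2 bears a methyl group and a pyridine ring, joined through the ring carbon opposite the nitrogen, while C7 is a plain methylene end. Between them lie C3 and C6, which share the double bond of the ring. The ring itself has five atoms, one of them sulfur. The reaction as drawn is `C[C@:2]1(c2ccncc2)[CH:3]=[CH:6][CH2:7][S:1]1(=O)=O>>C/[C:2](c1ccncc1)=[CH:3]\[CH:6]=[CH2:7].O=[S:1]=O`. As drawn, from left to right, this step is a cheletropic loss of sulfur dioxide from a 3-sulfolene to a diene. Reading across the arrow, C2-S1 breaks and C7-S1 breaks. S1 leaves with both of its oxygens as a separate molecule. C2-C3 rises to a double bond, C6-C7 rises to a double bond, and C3-C6 drops to a single bond. The methyl group and the pyridine ring stay on C2, which now stands at one end of the diene.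

From these structures one would expect the two groups on C2 to stretch and weaken C2-S1. The forecaster reasoned that this should bring the barrier below that of the bare parent ring. On the product side, the diene should gain from conjugation with the pyridine ring and from the methyl group. The forecaster judged the trade of two carbon-sulfur bonds for a carbon-carbon pi bond and stronger sulfur-oxygen bonding to be close to even. It expected the gain in the diene to tip the electronic balance downhill.

To put figures on the step, barriers are counted from the reactant at its lowest located minimum; unless something else is named they are given in electronic energy, in the gas phase, at ωB97M-V/def2-TZVP//B3LYP-D3(BJ)/def2-SVP. The calculation gives a 32.6 kcal/mol barrier in electronic energy above the reactant at its lowest located minimum at ωB97M-V/def2-TZVP//B3LYP-D3(BJ)/def2-SVP in the gas phase. As for the climb itself, the blind forecast of 29.0 kcal/mol for the barrier in electronic energy above the reactant at its lowest located minimum at ωB97M-V/def2-TZVP//B3LYP-D3(BJ)/def2-SVP in the gas phase was 3.6 kcal/mol too low. The path has a starting point of its own at its reactant end, where the saddle point stands at a 32.6 kcal/mol barrier in electronic energy above the minimum at the reactant end of the path at ωB97M-V/def2-TZVP//B3LYP-D3(BJ)/def2-SVP in the gas phase.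

The same structures can be carried to other levels of theory. The barrier in electronic energy above the reactant at its lowest located minimum in the gas phase, always with the saddle point and the minima on both sides as optimised at B3LYP-D3(BJ)/def2-SVP, comes to 18.1 kcal/mol at B3LYP-D3(BJ)/def2-SVP, 20.4 kcal/mol at B3LYP-D3(BJ)/6-31G(d), 25.8 kcal/mol at PBE0-D3(BJ)/def2-SVP, 28.0 kcal/mol at ωB97X-D/6-311+G(d,p) and 32.6 kcal/mol at ωB97M-V/def2-TZVP. Three of these can also be stated as shifts. First, set against B3LYP-D3(BJ)/def2-SVP, B3LYP-D3(BJ)/6-31G(d)//B3LYP-D3(BJ)/def2-SVP raises the barrier, counted from the reactant at its lowest located minimum, by 2.3 kcal/mol, both in electronic energy in the gas phase. Next, set against B3LYP-D3(BJ)/def2-SVP, PBE0-D3(BJ)/def2-SVP//B3LYP-D3(BJ)/def2-SVP raises the barrier, counted from the reactant at its lowest located minimum, by 7.7 kcal/mol, both in electronic energy in the gas phase. Last, set against B3LYP-D3(BJ)/def2-SVP, ωB97X-D/6-311+G(d,p)//B3LYP-D3(BJ)/def2-SVP raises the barrier, counted from the reactant at its lowest located minimum, by 9.9 kcal/mol, both in electronic energy in the gas phase.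

The solvent shifts come at the end of this survey. Going from the gas phase to a conductor-like polarizable continuum model of toluene at B3LYP-D3(BJ)/def2-SVP, in electronic energy, moves the barrier, counted from the reactant at its lowest located minimum, by 0.8 kcal/mol, which counts as about the same, and going from the gas phase to the SMD (solvation model based on density) continuum model of toluene at B3LYP-D3(BJ)/def2-SVP, in electronic energy, moves the barrier, counted from the reactant at its lowest located minimum, by 0.5 kcal/mol, which counts as about the same. Going from the gas phase to a conductor-like polarizable continuum model of acetonitrile at B3LYP-D3(BJ)/def2-SVP, in electronic energy, raises the barrier, counted from the reactant at its lowest located minimum, by 1.3 kcal/mol, and going from the gas phase to the SMD (solvation model based on density) continuum model of acetonitrile at B3LYP-D3(BJ)/def2-SVP, in electronic energy, raises the barrier, counted from the reactant at its lowest located minimum, by 1.2 kcal/mol.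

Where the step leads remains to be said. The path closes with a reaction energy of 11.1 kcal/mol in electronic energy between the minima at the two ends of the path at ωB97M-V/def2-TZVP//B3LYP-D3(BJ)/def2-SVP in the gas phase. It also shows a reaction energy of -1.7 kcal/mol in electronic energy between the minima at the two ends of the path at B3LYP-D3(BJ)/def2-SVP in the gas phase. The products stand at a reaction energy of 13.6 kcal/mol in electronic energy between the separate, relaxed molecules of the two sides at ωB97M-V/def2-TZVP//B3LYP-D3(BJ)/def2-SVP in the gas phase. The blind forecast of -8.0 kcal/mol for the reaction energy in electronic energy between the separate, relaxed molecules of the two sides at ωB97M-V/def2-TZVP//B3LYP-D3(BJ)/def2-SVP in the gas phase was 21.6 kcal/mol too low.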